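The bonds that have to be made and broken all lie among the labelled atoms of this reaction: `COC(=O)[C:7]1=[C:8](c2ccccc2OC)[O:3][C:10](=[O:5])[C:4]1=[O:9]>>COC(=O)[C:7]([C:8](c1ccccc1OC)=[O:3])=[C:4]=[O:9].[C-:10]#[O+:5]`. The step drawn here, read from left to right, is a loss of carbon monoxide from a furan-2,3-dione to an alpha-oxoketene.

The reactant `COC(=O)[C:7]1=[C:8](c2ccccc2OC)[O:3][C:10](=[O:5])[C:4]1=[O:9]` is a five-membered ring of four carbons and one oxygen. Going round it, C7 is double-bonded to C8, C8 is bonded to the ring oxygen O3, O3 to C10, C10 to C4, and C4 closes the ring at C7. C10 carries O5 as a carbonyl group, and C4 carries O9 as a second carbonyl group, right next to it. C7 bears a methyl ester group. C8 bears a phenyl ring with a methoxy group on the ring carbon next to the point of attachment.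

Two bonds break: O3-C10 and C10-C4. These are the two ring bonds at C10, so the ring opens and that carbon leaves with O5 as its one partner. No pair of atoms gets a bond that it lacked in the reactant; everything else is a change of bond order. O3-C8 rises to a double bond, C7-C8 drops to a single bond, C4-C7 rises to a double bond, and C10-O5 rises to a triple bond.

The open-chain product `COC(=O)[C:7](=[C:4]=[O:9])[C:8](=[O:3])c1ccccc1OC` is new in two places: a ketene made up of C7, C4 and O9, and a ketone at C8 with O3 as its oxygen. C7 now bears the ester group and the ketone carbon C8 besides its double bond to C4. The other product `[C-:10]#[O+:5]` is carbon monoxide, made up of C10 and O5, with a formal minus charge on C10 and a formal plus charge on O5.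

Gas phase, electronic energies, barriers from the reactant at its lowest located minimum; the geometries come from B3LYP-D3(BJ)/def2-SVP. -1.4 kcal/mol: by so much this step's barrier moves from B3LYP-D3(BJ)/def2-SVP, 29.7 kcal/mol, to ωB97M-V/def2-TZVP, 28.3 kcal/mol. The class's own record, 219 steps computed alike: a median move of -0.5 kcal/mol, eight of ten from -2.4 kcal/mol to +0.3 kcal/mol: this step lies inside that span. The class's median move, -0.5 kcal/mol, is small: what counts on a next step of this class computed alike is the allowance: the barrier at B3LYP-D3(BJ)/def2-SVP with the median added came within 1.9 kcal/mol of the barrier at ωB97M-V/def2-TZVP in eight of ten or more of these steps. For this step the sum is 29.2 kcal/mol and the barrier at ωB97M-V/def2-TZVP 28.3 kcal/mol: 0.9 kcal/mol apart, within the allowance.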